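Question: what are the two sides of the step `C[C:7](=[CH2:5])[N-:6][N+:4]#[C:9]C(F)(F)F>>C[C:7]1=[N:6][N:4]=[C:9](C(F)(F)F)[CH2:5]1`, which bonds are new and which are lost, and how does this step stand in its class? The trifluoromethyl group sits on C9, the carbon at one end of the reacting chain, and C9 is triply bonded to N4. At the other end stands C5, a methylene carbon with two hydrogens, double-bonded to C7, and C7 also carries a methyl group and N6. The reactant `[CH2:5]=[C:7](C)[N-:6][N+:4]#[C:9]C(F)(F)F` is an open chain whose links run from C5 through C7, N6 and N4 to C9, with a formal negative charge on N6 and a formal positive charge on N4. As drawn, from left to right, this step is a 1,5-electrocyclisation of an N-vinyl nitrile imine. The product `C[C:7]1=[N:6][N:4]=[C:9](C(F)(F)F)[CH2:5]1` is a five-membered ring that carries no formal charges. The one new bond is C9-C5, which closes the ring between the two ends of the chain. No bond between two atoms is lost outright. C7-C5 drops to a single bond, N6-C7 rises to a double bond, and C9-N4 drops from triple to a double bond. Reaction energies are differences between the reactant and the product, each at its lowest located minimum; electronic energies in the gas phase are used throughout; one set of geometries, optimised at B3LYP-D3(BJ)/def2-SVP, serves both levels. At B3LYP/def2-SVP this step's reaction energy is -42.0 kcal/mol; at B3LYP-D3(BJ)/def2-SVP it is -42.7 kcal/mol: a shift of -0.7 kcal/mol. Among the 133 steps counted for this class, the median shift is -1.5 kcal/mol, with eight of ten between -2.1 kcal/mol and -0.7 kcal/mol; this step, one of those counted, lies at the upper end of that span. On a further step of the class, take 1.5 kcal/mol off the value at B3LYP/def2-SVP, and the result estimates that step's reaction energy at B3LYP-D3(BJ)/def2-SVP, give or take 0.8 kcal/mol, that span's farthest reach from its median; that margin is on the change of level alone. Worked on this step, -42.0 kcal/mol less 1.5 kcal/mol makes -43.5 kcal/mol, against -42.7 kcal/mol at B3LYP-D3(BJ)/def2-SVP, a gap of 0.8 kcal/mol, inside the margin. This step's reaction energy is better taken from ωB97M-V/def2-TZVP, which on the same geometries gives -54.8 kcal/mol.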